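`[CH:3]#[N+:9][S-:5].C/[CH:1]=[N:8]/C>>C[C@@H:1]1[S:5][N:9]=[CH:3][N:8]1C`

`FC(F)[C:3]#[N+:9][S-:5].C/[CH:1]=[N:8]/C>>C[C@@H:1]1[S:5][N:9]=[C:3](C(F)F)[N:8]1C`

The pair shown is made of two reactions of a single class: from left to right as drawn, a 1,3-dipolar cycloaddition of a nitrile sulfide to an imine each time.

The two reactions differ at one position: C3 bears a hydrogen in the hydrogen member and a difluoromethyl group in the difluoromethyl member. The left-hand side of each member holds two separate molecules. One is the nitrile sulfide, an open chain of C3, N9 and S5 with a triple bond C3-N9, a formal positive charge on N9 and a formal negative charge on S5. The other is the imine, identical in both members, with a double bond N8-C1 and a methyl group on each of C1 and N8. The right-hand side of each member is one neutral molecule with a five-membered ring. The ring runs S5, N9, C3, N8, C1 and back to S5. Two bonds form, the same two in both members: C3-N8 and S5-C1. No bond is lost outright as drawn: N8-C1 drops to a single bond, C3-N9 is drawn as a double bond on the right-hand side, and the two formal charges are gone. The difluoromethyl group sits directly on C3, an atom whose bonds change, on both sides: at the carbon end of the nitrile sulfide on the left, and on the ring carbon between N9 and N8 on the right.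

One definition serves both members: right-hand side less left-hand side, taken between the separate, relaxed molecules of the two sides; the level B3LYP-D3(BJ)/def2-SVP and electronic energy are common to the four reaction energies; lower means further towards the negative; at 1.0 kcal/mol or less apart, two reaction energies are too close to call; the four numbers rest on the structures optimised in the gas phase.

Taken in the gas phase, the reaction energy is -44.4 kcal/mol in the hydrogen member's case and -49.9 kcal/mol in the difluoromethyl member's; the difference comes to 5.5 kcal/mol, and the lower value belongs to the difluoromethyl member.

In a conductor-like polarizable continuum model of acetonitrile the reaction energy of the hydrogen member is -43.0 kcal/mol and that of the difluoromethyl member -48.4 kcal/mol; the difluoromethyl member's reaction energy is the lower of the two, by 5.4 kcal/mol.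

Run the difluoromethyl member's reaction forwards and the hydrogen member's backwards, on paper: the energy of that exchange is the difluoromethyl member's reaction energy less the hydrogen member's.

Between the gas phase and the conductor-like model of acetonitrile the shifts in reaction energy are +1.4 kcal/mol for the hydrogen member, +1.5 kcal/mol for the difluoromethyl member: the difference goes from -5.5 kcal/mol to -5.4 kcal/mol, a change of 0.1 kcal/mol.

Within the class (67 counted pairs from 56 reactions), the median sizes are 2.6 kcal/mol for the shift of a reaction energy and 1.8 kcal/mol for the change of a difference; in eight pairs out of ten the change stays at 2.4 kcal/mol or less; a lower member can be named in the gas phase in 51 pairs: in the conductor-like model of acetonitrile the same member is lower in 48, the other in 1, and the call is too close in 2; this pair is part of that count.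

Looking ahead to the next pair of this class, no correction is applied: the difference in the gas phase is taken over in the conductor-like model of acetonitrile, and eight times out of ten that misses by 2.4 kcal/mol or less; in 48 of the 51 ranked pairs the lower member stays the same; one reaction energy alone shifts by 2.6 kcal/mol in the median, more than the 1.8 kcal/mol of a difference but short of double; the accuracy of the continuum model is not what these counts test.

Held against that rule, this pair's difference changes by 0.1 kcal/mol, within the rule's 2.4 kcal/mol; the difluoromethyl member stays the lower member, in the gas phase and in the conductor-like model of acetonitrile.

How often such an estimate holds was counted on some computed cases of the class; for further cases it may hold less often.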